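`FC(F)(F)[C:7]([CH:9]=[CH2:1])=[CH2:5].N#C/[CH:8]=[CH:6]/Cl>>N#C[C@@H:8]1[CH2:5][C:7](C(F)(F)F)=[CH:9][CH2:1][C@H:6]1Cl`

`C[C:7]([CH:9]=[CH2:1])=[CH2:5].N#C/[CH:8]=[CH:6]/Cl>>C[C:7]1=[CH:9][CH2:1][C@H:6](Cl)[C@@H:8](C#N)[CH2:5]1`

One class holds both reactions shown: taken from left to right as drawn, either one is a Diels-Alder reaction.

Handedness aside, one thing differs between the two drawings: the group on C7, trifluoromethyl in the trifluoromethyl member, methyl in the methyl member. The products are drawn with mirror-image configurations at C6 and C8, but the hand is arbitrary: each reaction gives both enantiomers. Left-hand side, both members: two separate molecules. One is an open chain of four carbons, C1, C9, C7, C5, with double bonds at C1-C9 and C7-C5 and the varied group on C7. The other is a two-carbon unit with a C6-C8 double bond, chlorine on C6 and the cyano group on C8. Right-hand side, both members: one molecule, a six-membered ring of C1, C9, C7, C5, C8 and C6. New on the right: C1-C6 and C5-C8, the two bonds that join the molecules. C9-C7 rises to a double bond. C1-C9, C7-C5 and C6-C8 each drop to a single bond. Placing the group: on the left, C7 is an inner carbon of the chain; on the right, it is a ring atom. On both sides the group sits directly on an atom whose bonds change, C7 being part of C9-C7 and C7-C5. C7 carries neither new bond: C5 is its neighbour, and C9 stands between it and C1.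

Right-hand side less left-hand side, taken between the separate, relaxed molecules of the two sides: that is either member's reaction energy; a difference of 1.0 kcal/mol or less is too close to call; above that, the lower reaction energy is the more negative or less positive one; the reaction energies compared are electronic ones, for the gas phase; at neither level is a structure relaxed again: reactants and products stand as optimised at B3LYP-D3(BJ)/def2-SVP.

The trifluoromethyl member has a reaction energy of -49.1 kcal/mol at M06-2X/def2-TZVP, the methyl member one of -48.0 kcal/mol: the trifluoromethyl member is lower in reaction energy by 1.1 kcal/mol.

Taken at ωB97M-V/def2-TZVP, the reaction energy is -51.8 kcal/mol in the trifluoromethyl member's case and -50.3 kcal/mol in the methyl member's; the two differ by 1.5 kcal/mol, with the trifluoromethyl member the lower.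

Subtracting the trifluoromethyl member's reaction energy from the methyl member's gives the energy of a formal exchange: the methyl member's reaction forwards, the trifluoromethyl member's backwards.

The shifts from M06-2X/def2-TZVP to ωB97M-V/def2-TZVP are -2.7 kcal/mol (the trifluoromethyl member) and -2.3 kcal/mol (the methyl member): the difference goes from +1.1 kcal/mol to +1.5 kcal/mol, a change of 0.4 kcal/mol.

For this class the count runs over 3,579 pairs, which draw on 3,823 reactions: signs aside, the median is 2.6 kcal/mol for a reaction energy's shift and 0.2 kcal/mol for a difference's change, and 0.4 kcal/mol bounds the change in eight pairs out of ten; 2,149 pairs can be ranked at M06-2X/def2-TZVP, and at ωB97M-V/def2-TZVP the ranking is unchanged in 2,058, reversed in none and lost, as too close, in 91; this pair was itself counted.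

In the case of one more pair from this class, no correction is applied: the difference at M06-2X/def2-TZVP is taken over at ωB97M-V/def2-TZVP, and eight times out of ten that misses by 0.4 kcal/mol or less; in 2,058 of the 2,149 ranked pairs the lower member stays the same; for a single reaction energy the median shift is 2.6 kcal/mol, two times the difference's 0.2 kcal/mol or more; the accuracy of either level is not what these counts test.

In this pair the difference changes by 0.4 kcal/mol, within the rule's 0.4 kcal/mol; the trifluoromethyl member stays the lower member, at M06-2X/def2-TZVP and at ωB97M-V/def2-TZVP.

How often such an estimate holds was counted on some computed cases of the class; for further cases it may hold less often.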